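At the reactant end of the path the two partners are still separate, and the change to be followed is `N#Cc1cccc([C:3]#[N+:9][O-:7])c1.COC[C:2]#[CH:4]>>COC[c:2]1[c:3](-c2cccc(C#N)c2)[n:9][o:7][cH:4]1`. The step drawn here, read from left to right, is a 1,3-dipolar cycloaddition of a nitrile oxide to an alkyne.

The nitrile oxide is built on a benzene ring that carries a cyano group and, meta to it, the chain of C3, N9 and O7. C3 is joined to the ring and triple-bonded to N9; N9 carries a formal positive charge and O7 a formal negative charge. The alkyne holds C2 and C4 in a triple bond: C2 bears the methoxymethyl group, and C4 is the terminal carbon with its hydrogen. Two bonds must form, C3-C2 and O7-C4. The drawing thus joins C3 to the substituted alkyne carbon and O7 to the terminal one. The drawn product has a five-membered ring of C2, C3, N9, O7 and C4, with the cyano-bearing benzene ring on C3, the methoxymethyl group on C2 and the hydrogen on C4. C3-N9 and C2-C4 are triple bonds in the partners and ring bonds in the product. O7 stays joined to N9, and both formal charges are gone from the drawn product. The cyano group is untouched by the drawn change.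

For the numbers that come, unless the sentence names something else, read every energy as electronic energy at B3LYP-D3(BJ)/def2-SVP in the gas phase and every barrier as measured from the complex of the two partners. Likewise, the charges are IAO charges and the bond orders are of Wiberg's kind, in the IAO basis. Along the path the bonds change in one stage.

Where on the path does the transition state lie? The transition state comes at 26% of the stretch of the path in which the bonds change. How high is the climb to that point? The calculation gives a barrier that comes to 19.0 kcal/mol in electronic energy above the complex of the two partners at B3LYP-D3(BJ)/def2-SVP in the gas phase. Beside it stands a barrier that comes to 20.9 kcal/mol in electronic energy above the complex of the two partners at ωB97M-V/def2-TZVP//B3LYP-D3(BJ)/def2-SVP in the gas phase. How far have the bond changes come at the transition state? Judged by how far the bond changes have come at the transition state, 20% on average (under 40% early, over 60% late), the transition state is early; the per cent of the stretch says where it lies on the way, which is another measure.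

The atoms to look at now are C3 and C2 on one side of the new ring, O7 and C4 on the other. For C3-C2 and O7-C4, the point at 49% of the stretch of the path in which the bonds change has an electronic energy at B3LYP-D3(BJ)/def2-SVP in the gas phase of 9.8 kcal/mol above the complex of the two partners, with 1.98 Å for C3-C2 (bond order 0.60), 2.03 Å for O7-C4 (0.50).

Again with C3-C2 and O7-C4 in view, the point at 97% of that stretch has an energy of -58.9 kcal/mol, with 1.51 Å for C3-C2 (bond order 1.14), 1.47 Å for O7-C4 (1.06).

The point at 97% of that stretch is not the path's end: its energy stands 15.9 kcal/mol above the minimum at the product end of the path. The calculation puts the whole step at a reaction energy of -74.8 kcal/mol in electronic energy between the minima at the two ends of the path at B3LYP-D3(BJ)/def2-SVP in the gas phase.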